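We start with the bonds at stake in `O=[N+]([O-])[C@@H]1[C@@H](C2CC2)[C@H:2]2[C:6](=O)[O:3][C@@H:5]1[CH:7]=[CH:9]2>>O=[C:6]=[O:3].O=[N+]([O-])[C@@H]1[C@@H](C2CC2)[CH:2]=[CH:9][CH:7]=[CH:5]1`: C2-C6 and C5-O3 both have to break. C6 carries its carbonyl oxygen and O3, so those three atoms leave as carbon dioxide, `O=[C:6]=[O:3]`, and O3-C6 gains double-bond character. In the ring that stays behind, C2-C9 rises to a double bond, C7-C5 rises to a double bond and C9-C7 drops to a single bond, which gives `O=[N+]([O-])[C@H]1C=CC=C[C@@H]1C1CC1`.

As drawn, from left to right, this step is a retro-Diels-Alder loss of carbon dioxide from the bicyclic adduct of a 2-pyrone and an alkene.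

So what is open? How high is the saddle point between these two ends? And when we quote one number for it, which number do we mean? What happens to that number when the kind of energy changes, when the method changes, when the medium changes?

We need a reference before we write anything down. The level is ωB97M-V/def2-TZVP//B3LYP-D3(BJ)/def2-SVP in the gas phase and the energies are given in electronic energy, unless something else is named; a barrier is counted from the reactant at its lowest located minimum. On that convention, the step calls for a 39.7 kcal/mol barrier above the reactant at its lowest located minimum, in electronic energy at ωB97M-V/def2-TZVP//B3LYP-D3(BJ)/def2-SVP in the gas phase.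

Now we walk along the kinds of energy, one rung at a time. The first rung gives a 37.1 kcal/mol barrier above the reactant at its lowest located minimum, in electronic energy with zero-point energy at ωB97M-V/def2-TZVP//B3LYP-D3(BJ)/def2-SVP in the gas phase. The second rung is a 37.5 kcal/mol barrier above the reactant at its lowest located minimum, in enthalpy at ωB97M-V/def2-TZVP//B3LYP-D3(BJ)/def2-SVP in the gas phase. The third is a 36.5 kcal/mol barrier above the reactant at its lowest located minimum, in free energy (harmonic, 1 atm) at ωB97M-V/def2-TZVP//B3LYP-D3(BJ)/def2-SVP in the gas phase. Treating the low modes apart takes us to a 36.7 kcal/mol barrier above the reactant at its lowest located minimum, in free energy (low modes after Grimme, 1 atm) at ωB97M-V/def2-TZVP//B3LYP-D3(BJ)/def2-SVP in the gas phase.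

A standard state is the reference concentration or pressure at which every species is taken to stand when its free energy is quoted, and for a dissolved species that reference is a concentration. Moving the reference then gives a 36.7 kcal/mol barrier above the reactant at its lowest located minimum, in free energy (low modes after Grimme, 1 M) at ωB97M-V/def2-TZVP//B3LYP-D3(BJ)/def2-SVP in the gas phase.

Now we leave the geometries untouched and ask what the method alone does to the number. One set of structures, the saddle point and the minima on both sides as optimised at B3LYP-D3(BJ)/def2-SVP, gives a barrier in electronic energy above the reactant at its lowest located minimum in the gas phase of 32.4 kcal/mol at B3LYP-D3(BJ)/def2-SVP, 29.8 kcal/mol at B3LYP-D3(BJ)/def2-TZVP, 40.4 kcal/mol at M06-2X/def2-TZVP, 37.6 kcal/mol at ωB97X-D/def2-TZVP and 39.7 kcal/mol at ωB97M-V/def2-TZVP.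

Last comes the medium around the molecule. With the first solvent, the barrier, counted from the reactant at its lowest located minimum, falls by 1.5 kcal/mol on the way from the gas phase into a conductor-like polarizable continuum model of acetonitrile, at B3LYP-D3(BJ)/def2-SVP, in electronic energy. With the second solvent, the barrier, counted from the reactant at its lowest located minimum, moves by 0.7 kcal/mol, which counts as about the same, on the way from the gas phase into a conductor-like polarizable continuum model of toluene, at B3LYP-D3(BJ)/def2-SVP, in electronic energy.

Where does the step lead? We find a -9.2 kcal/mol reaction energy between the minima at the two ends of the path, in electronic energy at B3LYP-D3(BJ)/def2-SVP in the gas phase. We also find a -5.6 kcal/mol reaction energy between the minima at the two ends of the path, in electronic energy at ωB97M-V/def2-TZVP//B3LYP-D3(BJ)/def2-SVP in the gas phase.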